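What could a forecaster see of this step before any calculation, and what could it not see? It had the drawn structures, the bonds that change, the level and the medium, and it had no energy, no length and no bond order. The step, with its reacting atoms labelled, is `C[Se@:7](=[O:8])[C:4](C)(C)[CH2:2]C1CCC1>>C[Se:7][OH:8].C[C:4](C)=[CH:2]C1CCC1`. As drawn, from left to right, this step is a selenoxide syn elimination. On the left, Se7 carries a methyl group and O8, and it is bonded to C4. C4 bears two methyl groups and is joined to C2, and C2 carries H2, a further hydrogen and a cyclobutyl group. On the right stand two separate molecules, `C[Se:7][OH:8]` and the alkene `C[C:4](C)=[CH:2]C1CCC1`. H2-O8 forms, while H2-C2 and C4-Se7 break, C2-C4 rises to a double bond, and Se7-O8 drops to a single bond.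

Three things have to be known: how long the changing bonds are at the transition state, what that transition state looks like, and how high the barrier is. The forecaster reasoned that the selenium-oxygen unit was strongly polarized and that the carbon-selenium bond was long and weak. It expected that these features would keep the barrier moderate. The forecaster reasoned that a fully substituted C4 would make that bond weaker still. It also expected help from the alkene, since three substituents should stabilize the new double bond. Its figure for the barrier should therefore lie somewhat below that of a simple dialkyl selenoxide. For the geometry, the forecaster expected a strong stretch of C4-Se7 at the transition state. H2 should be about midway in its transfer, with H2-O8 formed in part. The forecaster reasoned that the carbon-selenium bond would be well on in breaking and that the alkene would be only partly formed. It concluded that the transition state would be central overall.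

What has to be established before anything else is the saddle point itself. The optimised structure has a single imaginary frequency of 810i cm-1.

How far has selenium moved from carbon? The path opens with C4-Se7 measuring 2.06 Å at the reactant end of the path, and the saddle point has C4-Se7 measuring 2.57 Å at the transition state. The forecast of 2.45 Å for C4-Se7 was 0.12 Å too short, which counts as a hit.

What, then, of the new bond to hydrogen? The path takes this bond to H2-O8 measuring 0.98 Å at the product end of the path, and the saddle point has H2-O8 measuring 1.34 Å at the transition state. The forecast of 1.30 Å for H2-O8 was 0.04 Å too short, which counts as a hit. On the carbon side of the moving hydrogen stand H2-C2 measuring 1.11 Å at the reactant end of the path and H2-C2 measuring 1.28 Å at the transition state.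

Lengths of different bonds cannot be compared directly, so the question of how far each bond has come needs another measure. The bond orders are of Wiberg's kind, in the IAO basis and the charges are IAO charges, at B3LYP-D3(BJ)/def2-SVP. The saddle point has a bond order of 0.35 for H2-O8 at the transition state, a bond order of 0.53 for H2-C2 and a bond order of 0.39 for C4-Se7. Between the two carbons of the alkene-to-be stands a bond order of 1.27 for C2-C4. The bond order of H2-C2 at the transition state, 0.53, is larger than that of C4-Se7, 0.39.

Those values need a scale, and each bond's own change supplies it. H2-O8 stands at 41% of its change in bond order at the transition state, and H2-C2 stands at 43% of its change in bond order. C4-Se7 stands at 50% of its change in bond order. On average the three forming and breaking bonds stand at 45% of their change in bond order. The blind forecast that the transition state would be central holds: this is a central transition state. The calculation adds a synchronicity of 0.94 at the transition state. Along the path the bonds change in one stage, and along the path H2-C2 and H2-O8 change together.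

Which atoms carry the motion across the saddle point? Of the stretching of the three forming and breaking bonds in the imaginary mode, H2-O8 makes up 57%. Of the stretching of the three forming and breaking bonds in the imaginary mode, H2-C2 makes up 42%. Of the stretching of the three forming and breaking bonds in the imaginary mode, C4-Se7 makes up 1%.

What happens to the charges at the two ends of the breaking carbon-selenium bond? The reactant end has Se7 with a charge of 1.03 e at the reactant end of the path and C4 with a charge of -0.07 e. The saddle point has Se7 with a charge of 0.66 e at the transition state and C4 with a charge of 0.07 e.

There remains the cost of the step. Here the level is ωB97X-D/def2-TZVP//B3LYP-D3(BJ)/def2-SVP in the gas phase, energies are told in electronic energy and a barrier is measured from the reactant at its lowest located minimum, save where something else is named. Between the two sides the calculation places a 1.9 kcal/mol reaction energy in electronic energy between the separate, relaxed molecules of the two sides at ωB97X-D/def2-TZVP//B3LYP-D3(BJ)/def2-SVP in the gas phase. The saddle point itself stands at a 24.9 kcal/mol barrier in electronic energy above the reactant at its lowest located minimum at ωB97X-D/def2-TZVP//B3LYP-D3(BJ)/def2-SVP in the gas phase. The blind forecast of 22.0 kcal/mol for the barrier in electronic energy above the reactant at its lowest located minimum at ωB97X-D/def2-TZVP//B3LYP-D3(BJ)/def2-SVP in the gas phase was 2.9 kcal/mol too low.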